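Notes to self on the cycloaddition of `Brc1ccco1` with `C=CC=O`. Start with what sits where. In the five-membered ring of `Br[c:6]1o[cH:7][cH:3][cH:5]1`, C6 and C7 are the two carbons next to the ring oxygen; C6 carries the bromine, C7 a hydrogen. C5 and C3 are the two remaining ring carbons. In `O=C[CH:4]=[CH2:1]`, C4 carries the aldehyde group and C1 is the plain methylene end. The whole step is `Br[c:6]1o[cH:7][cH:3][cH:5]1.O=C[CH:4]=[CH2:1]>>O=C[C@@H:4]1[C@:6]2(Br)O[C@@H:7]([CH:3]=[CH:5]2)[CH2:1]1`. Two bonds form: C6-C4 is a new bond, and C7-C1 is a new bond as well. C5-C3 rises to a double bond. C6-C5 drops to a single bond, C3-C7 drops to a single bond, and C4-C1 drops to a single bond. At the transition state the reacting atoms make a ring of six, in the exo shape, with the aldehyde carbonyl group s-cis to the reacting C4-C1 double bond. The product `O=C[C@H:4]1[CH2:1][C@@H:7]2[CH:3]=[CH:5][C@@:6]1(Br)O2` keeps the oxygen as a bridge between C6 and C7, with the bromine on the bridgehead C6 and the aldehyde group on the neighbouring C4.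

Now the estimate from structures alone. The forecaster reasoned that the aldehyde group pulls electron density out of the alkene. It reasoned that the ring oxygen feeds density into the diene, and that this polarity should bring the barrier under that of an unactivated alkene. The bromine was thought to do little to the electronics. The forecaster thought that the exo shape gives up a small stabilisation, so the barrier was expected to sit in the usual range for an activated cycloaddition of this ring. For the reaction energy, the forecaster argued that the ring gives up its special cyclic stabilisation on becoming the bridged product. The release of energy was therefore expected to be moderate, and the oxygen bridge and the bridgehead bromine were expected to add a further cost.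

Convention for everything below: barriers are counted from the separated molecules; unless something else is named they are given in electronic energy, in the gas phase, at ωB97M-V/def2-TZVP//B3LYP-D3(BJ)/def2-SVP. For this saddle point the calculation gives a barrier of 19.9 kcal/mol in electronic energy above the separated molecules at ωB97M-V/def2-TZVP//B3LYP-D3(BJ)/def2-SVP in the gas phase. On the height of the climb, the blind forecast of 20.0 kcal/mol for the barrier in electronic energy above the separated molecules at ωB97M-V/def2-TZVP//B3LYP-D3(BJ)/def2-SVP in the gas phase lies 0.1 kcal/mol over the calculated value and counts as a hit. The product side comes with a reaction energy in electronic energy between the separate, relaxed molecules of the two sides at ωB97M-V/def2-TZVP//B3LYP-D3(BJ)/def2-SVP in the gas phase that comes to -15.4 kcal/mol. The blind forecast of -14.0 kcal/mol for the reaction energy in electronic energy between the separate, relaxed molecules of the two sides at ωB97M-V/def2-TZVP//B3LYP-D3(BJ)/def2-SVP in the gas phase lies 1.4 kcal/mol over the calculated value and counts as a hit.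

Same saddle point, other levels: keeping the structures of the saddle point and of the minima on both sides as B3LYP-D3(BJ)/def2-SVP gave them, the barrier in electronic energy above the separated molecules in the gas phase is 15.0 kcal/mol at B3LYP-D3(BJ)/def2-SVP, 14.4 kcal/mol at B3LYP-D3(BJ)/6-31G(d), 18.6 kcal/mol at B3LYP-D3(BJ)/def2-TZVP, 21.6 kcal/mol at ωB97X-D/def2-TZVP and 19.9 kcal/mol at ωB97M-V/def2-TZVP. Against the geometry's own level, in electronic energy in the gas phase, the change from B3LYP-D3(BJ)/def2-SVP to B3LYP-D3(BJ)/6-31G(d)//B3LYP-D3(BJ)/def2-SVP moves the barrier, counted from the separated molecules, by 0.6 kcal/mol, which counts as about the same. With the triple-zeta basis, in electronic energy in the gas phase, the change from B3LYP-D3(BJ)/def2-SVP to B3LYP-D3(BJ)/def2-TZVP//B3LYP-D3(BJ)/def2-SVP raises the barrier, counted from the separated molecules, by 3.6 kcal/mol. For the range-separated functional, in electronic energy in the gas phase, the change from B3LYP-D3(BJ)/def2-SVP to ωB97X-D/def2-TZVP//B3LYP-D3(BJ)/def2-SVP raises the barrier, counted from the separated molecules, by 6.6 kcal/mol.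

Media come at the end. For toluene, going from the gas phase to a conductor-like polarizable continuum model of toluene at B3LYP-D3(BJ)/def2-SVP, in electronic energy, moves the barrier, counted from the separated molecules, by 0.6 kcal/mol, which counts as about the same, and going from the gas phase to the SMD (solvation model based on density) continuum model of toluene at B3LYP-D3(BJ)/def2-SVP, in electronic energy, moves the barrier, counted from the separated molecules, by 0.8 kcal/mol, which counts as about the same. For acetonitrile, going from the gas phase to a conductor-like polarizable continuum model of acetonitrile at B3LYP-D3(BJ)/def2-SVP, in electronic energy, lowers the barrier, counted from the separated molecules, by 1.4 kcal/mol, and going from the gas phase to the SMD (solvation model based on density) continuum model of acetonitrile at B3LYP-D3(BJ)/def2-SVP, in electronic energy, lowers the barrier, counted from the separated molecules, by 1.9 kcal/mol.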